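Which groups sit on or next to the reacting atoms of `O[CH3:3].C=[C-:5][NH+:7]=[CH2:4]>>C=[C:5]([NH:7][CH3:4])[CH2:3]O`, and which bonds change between them?

A class here gathers steps in which the same bonds change; in this step a carbon-carbon bond forms, a carbon-hydrogen bond forms, a carbon-hydrogen bond breaks and a carbon-nitrogen double bond becomes a single bond; its fellow members are steps that start from two molecules, from a public data set, recomputed here. For the class it counts which bonds change and which of them share an atom, nothing else in the molecules; no member has more than 10 non-hydrogen atoms.

What does the first molecule bring to the step? It is methanol. C3 is its only carbon and bears the hydroxyl group and three hydrogens, and H3 is the one of these that reacts.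

What does the second molecule bring? It is an open chain of four heavy atoms with two formal charges. C5 carries the formal negative charge and is joined by a double bond to a terminal methylene group and by a single bond to N7. N7 carries the formal positive charge and one hydrogen, and a double bond joins it to C4, a methylene end.

Which bonds change between these atoms? C3-C5 forms, linking the carbon of methanol to the negatively charged carbon of the chain. C3-H3 breaks, and C4-H3 forms, so H3 ends up on C4. C4-N7 drops to a single bond.

What is new in the product? It carries no formal charge. C5 now bears a hydroxymethyl group, built on C3, which is left with two hydrogens. N7 is now an amine nitrogen, and it bears a methyl group made up of C4 and the former H3.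

B3LYP-D3(BJ)/def2-SVP for energies, geometries and harmonic frequencies alike, ideal gases at 298.15 K and 1 atm each; in this class two molecules meet at the saddle point, and barriers count from the separated molecules. To reach a free energy of activation the electronic barrier is corrected for zero-point energy, for thermal enthalpy and, through minus the temperature times its change, for entropy. This step has an electronic barrier of 22.9 kcal/mol; in free energy it stands at 32.3 kcal/mol: a correction of +9.4 kcal/mol. Two molecules become one unit at the saddle point, so free motion turns into vibration: the entropy term alone comes to +11.3 kcal/mol. Over 64 counted steps of the class: a median correction of +9.7 kcal/mol, +8.0 kcal/mol to +11.4 kcal/mol for four in five; this step's correction lies inside that range. The rule to carry over: electronic barrier plus 9.7 kcal/mol gives the barrier in free energy, within 1.7 kcal/mol for at least four in five counted steps. 22.9 kcal/mol plus 9.7 kcal/mol makes 32.6 kcal/mol; computed: 32.3 kcal/mol; the gap, 0.3 kcal/mol, lies inside the margin.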